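In `NO[C:7](=O)[C:1](=[O:5])[NH:4]N>>[O+:5]#[C-:1].NO[C:7](=O)[NH:4]N`, N4-C7 has to be made, and C1-C7 and N4-C1 have to be broken. In this step, as in every member of its class, a carbon-nitrogen bond forms, a carbon-carbon bond breaks, a carbon-nitrogen bond breaks and a carbon-oxygen double bond becomes a triple bond; the members are steps that start from one molecule, all from a public data set and recomputed here. Membership goes by the changing bonds and by which of them share an atom, not by what else the molecule bears; the largest member has 10 non-hydrogen atoms.

What is the starting molecule? `N[NH:4][C:1](=[O:5])[C:7](=O)ON` is an open chain with two carbonyl carbons side by side, C1 and C7, joined by a single bond. One molecule enters the step, and two leave it.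

What sits at the reacting atoms? C7 bears a doubly bonded oxygen and a singly bonded oxygen, and the singly bonded one carries an amino group. C1 bears O5 through a double bond. N4 is joined to C1, and it bears one hydrogen and an amino group.

How do the reacting atoms stand at the saddle point? There N4, C1 and C7 form a ring of three atoms, and O5 lies outside it.

What are the products? C1 and O5 make up `[C-:1]#[O+:5]`, carbon monoxide, drawn with a negative formal charge on C1 and a positive one on O5; C1 now bears O5 alone. In `N[NH:4][C:7](=O)ON` the new bond is N4-C7, and C7 now bears N4 in place of C1.

Measured from the minimum at the reactant end of the path, the two barriers share one level, B3LYP-D3(BJ)/def2-SVP in the gas phase, which also gave geometries and harmonic frequencies; in this class one molecule passes through the saddle point. The energy that vibrations keep at absolute zero, the zero-point energy, differs between starting point and saddle point: that difference is added to the electronic barrier. This step's barrier: 62.5 kcal/mol in electronic energy, 59.7 kcal/mol with zero-point energy; the correction is -2.8 kcal/mol. Four in five of 61 counted steps of the class show a correction from -3.6 kcal/mol to -2.3 kcal/mol, median -3.0 kcal/mol; this step's correction lies inside that range. With only the electronic barrier of a further step in hand: take off 3.0 kcal/mol, keep 0.7 kcal/mol as margin; at least four of five counted steps lay inside. What the median correction gives here, 59.5 kcal/mol, misses the computed 59.7 kcal/mol by 0.2 kcal/mol: inside the margin.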